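Start with what sits on the reacting atoms in `O=Cc1ccc([C:3]#[N+:9][S-:2])cc1.C[CH:8]=[CH2:1]>>C[C@H:8]1[S:2][N:9]=[C:3](c2ccc(C=O)cc2)[CH2:1]1`. C3 carries a benzene ring, and that ring holds an aldehyde group para to C3. C8 carries a methyl group and one hydrogen, and C1 is a methylene end with two hydrogens. The step drawn here, read from left to right, is a 1,3-dipolar cycloaddition of a nitrile sulfide to an alkene. The nitrile sulfide `O=Cc1ccc([C:3]#[N+:9][S-:2])cc1` offers the chain of C3, N9 and S2, with a formal plus charge on N9 and a formal minus charge on S2. The alkene partner is propene, `[CH2:1]=[CH:8]C`. Two bonds form: C3-C1 joins the nitrile carbon to the methylene end, and S2-C8 joins sulfur to the alkene carbon that bears the methyl group. C1-C8 drops to a single bond. C3-N9, drawn triple in the nitrile sulfide, is drawn double in the product `C[C@@H:8]1[CH2:1][C:3](c2ccc(C=O)cc2)=[N:9][S:2]1`, and the formal charges are gone there. That product is a five-membered ring of C8, S2, N9, C3 and C1, and C8 is drawn in it with a defined configuration. The geometries are those optimised in the gas phase, and a solvent model enters by single-point energies on them; the barriers told here are electronic energies, all at B3LYP-D3(BJ)/def2-SVP; a barrier is counted from the separated molecules. For this step the calculation gives a barrier of 4.5 kcal/mol in the gas phase and of 5.6 kcal/mol in a conductor-like polarizable continuum model of toluene; the shift with the change of medium is +1.1 kcal/mol. In the class as counted, 570 steps, this change of medium moves the barrier by +1.4 kcal/mol in the median; +0.9 kcal/mol to +2.3 kcal/mol covers eight of ten steps; this step belongs to those counted and lies within that span. If a further step of this class is in question, the barrier in the conductor-like model of toluene is estimated as the one in the gas phase plus 1.4 kcal/mol, in most cases within 0.9 kcal/mol, the span's greatest distance from the median; the margin is on the shift alone, not on how true the continuum model is; the margin of this class is larger than half of its median shift (0.9 kcal/mol against 1.4 kcal/mol): in eight of ten counted steps the barrier shifts the same way, by +0.9 kcal/mol at one end and +2.3 kcal/mol at the other. This step's barrier by the rule is 4.5 kcal/mol plus 1.4 kcal/mol, which is 5.9 kcal/mol; the calculation in the conductor-like model of toluene gives 5.6 kcal/mol, a distance of 0.3 kcal/mol, inside the margin; without the 1.4 kcal/mol of the rule the gap is 1.1 kcal/mol.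

How often such an estimate holds was counted on some computed cases of the class; for further cases it may hold less often.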